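Read the groups on the reacting atoms straight off the drawing: `CC(C)Oc1cccc(-[c:3]2[n:5][s:6][c:4](=O)[o:1]2)c1>>CC(C)Oc1cccc([C:3]#[N+:5][S-:6])c1.O=[C:4]=[O:1]`. The step drawn here, read from left to right, is a loss of carbon dioxide from a 1,3,4-oxathiazol-2-one to a nitrile sulfide.

What do you have on the left? You have a five-membered ring, and you can walk round it as C3, N5, S6, C4, O1, with O1 closing back onto C3. Now, what sits on those atoms? C3 carries the aryl group, a benzene ring with an isopropoxy group meta to the point of attachment. C4 carries a carbonyl oxygen outside the ring, and its two ring neighbours are S6 and O1. N5, S6 and O1 carry no substituent at all; each is bonded to its two ring neighbours and nothing else. No atom on the left has a formal charge.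

Which bonds must change? Two ring bonds break: C3-O1 breaks, and S6-C4 breaks. That cuts the ring into two pieces. One piece holds C4, O1 and the carbonyl oxygen. The other holds C3, N5 and S6, still joined through the nitrogen-sulfur bond, with the aryl group still on C3.

And what is new on the right? In the open chain, C3-N5 is drawn as a triple bond, N5 has a formal positive charge, and S6, now a terminal atom, has a formal negative charge. In the small molecule, C4-O1 rises to a double bond, which gives C4 a double bond to each of its two oxygens.

The geometries come from B3LYP-D3(BJ)/def2-SVP; the barriers, electronic energies in the gas phase, count from the reactant at its lowest located minimum. At B3LYP-D3(BJ)/def2-SVP this step's barrier is 33.1 kcal/mol, at B3LYP-D3(BJ)/def2-TZVP 32.3 kcal/mol: a move by -0.8 kcal/mol. In its class, 97 steps computed alike, the same change comes to -0.6 kcal/mol in the median and to between -0.8 kcal/mol and -0.3 kcal/mol in eight of ten: this step lies at the lower edge of that span. A next step of this class computed alike: its barrier at B3LYP-D3(BJ)/def2-SVP plus the class's median, give or take 0.3 kcal/mol, is what to expect at B3LYP-D3(BJ)/def2-TZVP: it held in eight of ten or more of these steps. For this step the sum is 32.5 kcal/mol and the barrier at B3LYP-D3(BJ)/def2-TZVP 32.3 kcal/mol: 0.2 kcal/mol apart, within the allowance. On the same geometries the more reliable ωB97M-V/def2-TZVP gives this step a barrier of 40.3 kcal/mol.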